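`CC(=O)[CH:6]=[N+:2]=[N-:5].C[C:3](C1CC1)=[S:7]`

Two bonds have to be made, C6-S7 and N5-C3, and I read them off the drawn step: `CC(=O)[CH:6]=[N+:2]=[N-:5].C[C:3](C1CC1)=[S:7]>>CC(=O)[C@H:6]1[N:2]=[N:5][C@:3](C)(C2CC2)[S:7]1`. C6-N2 drops to a single bond. S7-C3 drops to a single bond as well. C6 keeps its hydrogen and the acetyl group. C3 keeps its methyl group and the cyclopropyl ring. S7 ends up joined to both C6 and C3, and N5 ends up joined to C3, so I have a closed ring: C6, N2, N5, C3, S7. That is five atoms. The step drawn here, read from left to right, is a 1,3-dipolar cycloaddition of a diazo compound to a thiocarbonyl group.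

Now I need a height. There is one saddle point, but how many numbers can I call its barrier? What does each kind of energy make of it? What happens when the structures stay put and the method changes? And where does the step end?

I fix my reference now. What follows is electronic energy at ωB97M-V/def2-TZVP on geometries from B3LYP-D3(BJ)/def2-SVP in the gas phase wherever nothing else is named, with each barrier counted from the separated molecules. I write down my starting number: the calculation gives a barrier of 12.3 kcal/mol in electronic energy above the separated molecules at ωB97M-V/def2-TZVP//B3LYP-D3(BJ)/def2-SVP in the gas phase.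

Next I walk through the kinds of energy, one at a time. Zero-point energy is the vibrational energy that a molecule keeps even in its lowest state. Including it, I get a barrier of 13.4 kcal/mol in electronic energy with zero-point energy above the separated molecules at ωB97M-V/def2-TZVP//B3LYP-D3(BJ)/def2-SVP in the gas phase. Enthalpy comes next, and I note a barrier of 12.9 kcal/mol in enthalpy above the separated molecules at ωB97M-V/def2-TZVP//B3LYP-D3(BJ)/def2-SVP in the gas phase. I step on to free energy, where I find a barrier of 26.8 kcal/mol in free energy (harmonic, 1 atm) above the separated molecules at ωB97M-V/def2-TZVP//B3LYP-D3(BJ)/def2-SVP in the gas phase. I change the treatment of the low modes and write a barrier of 27.3 kcal/mol in free energy (low modes after Grimme, 1 atm) above the separated molecules at ωB97M-V/def2-TZVP//B3LYP-D3(BJ)/def2-SVP in the gas phase. Then I switch the standard state and hold two values: a barrier of 24.9 kcal/mol in free energy (harmonic, 1 M) above the separated molecules at ωB97M-V/def2-TZVP//B3LYP-D3(BJ)/def2-SVP in the gas phase and a barrier of 25.4 kcal/mol in free energy (low modes after Grimme, 1 M) above the separated molecules at ωB97M-V/def2-TZVP//B3LYP-D3(BJ)/def2-SVP in the gas phase.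

That settles my pass through the kinds of energy, and I turn to the method. I hold the atoms where they are. Keeping the structures of the saddle point and of the minima on both sides as B3LYP-D3(BJ)/def2-SVP gave them, the barrier in electronic energy above the separated molecules in the gas phase is 8.0 kcal/mol at B3LYP-D3(BJ)/def2-SVP, 17.1 kcal/mol at B3LYP/6-31G(d), 10.4 kcal/mol at M06-2X/6-31G(d), 13.9 kcal/mol at M06-2X/def2-TZVP and 12.3 kcal/mol at ωB97M-V/def2-TZVP. I take the shifts one by one. Set against B3LYP-D3(BJ)/def2-SVP, B3LYP/6-31G(d)//B3LYP-D3(BJ)/def2-SVP raises the barrier, counted from the separated molecules, by 9.1 kcal/mol, both in electronic energy in the gas phase. Next, set against B3LYP-D3(BJ)/def2-SVP, M06-2X/6-31G(d)//B3LYP-D3(BJ)/def2-SVP raises the barrier, counted from the separated molecules, by 2.4 kcal/mol, both in electronic energy in the gas phase. And set against B3LYP-D3(BJ)/def2-SVP, M06-2X/def2-TZVP//B3LYP-D3(BJ)/def2-SVP raises the barrier, counted from the separated molecules, by 5.9 kcal/mol, both in electronic energy in the gas phase.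

Now I go to the far end of the path, the closed ring. The step has a reaction energy in electronic energy between the minima at the two ends of the path at B3LYP-D3(BJ)/def2-SVP in the gas phase that comes to -7.4 kcal/mol. The step has a reaction energy in electronic energy between the minima at the two ends of the path at ωB97M-V/def2-TZVP//B3LYP-D3(BJ)/def2-SVP in the gas phase that comes to -15.4 kcal/mol.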